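Both paths today start from the same two molecules, and both end in the same kind of ring. Here are the partners: `CC[C:1]#[N+:5][CH2-:9]` and `C[C:4]#[C:3]c1ccc(Br)cc1`. Start with the charged partner. C1 carries the ethyl group and is triple-bonded to N5, which bears a formal plus charge. N5 is joined to C9, a methylene end with a formal minus charge. Now the neutral partner. Its triple bond joins C4, which carries a methyl group, to C3, which carries the para-bromophenyl group.

What do the two paths have in common? Each makes two new carbon-carbon bonds, one at C1 and one at C9. Each product holds a five-membered ring with one nitrogen in it. In each product, the two carbons of the old triple bond are joined by a double bond, and the C1-N5 triple bond has become a double bond too.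

Where do the paths part? Only in the orientation of the neutral partner. On path 1 the reaction is `CC[C:1]#[N+:5][CH2-:9].C[C:4]#[C:3]c1ccc(Br)cc1>>CC[C:1]1=[N:5][CH2:9][C:3](c2ccc(Br)cc2)=[C:4]1C`: C1-C4 forms and C9-C3 forms. Trace the ring: C1, N5, C9, C3, C4, and back to C1. The aryl group stands on the ring carbon bound to C9, and the methyl group on the ring carbon bound to C1, as in `CCC1=NCC(c2ccc(Br)cc2)=C1C`. On path 2 the reaction is `CC[C:1]#[N+:5][CH2-:9].C[C:4]#[C:3]c1ccc(Br)cc1>>CC[C:1]1=[N:5][CH2:9][C:4](C)=[C:3]1c1ccc(Br)cc1`: C1-C3 forms and C9-C4 forms. Trace this ring too: C1, N5, C9, C4, C3, and back to C1. Now the aryl group stands on the ring carbon bound to C1, and the methyl group on the ring carbon bound to C9, as in `CCC1=NCC(C)=C1c1ccc(Br)cc1`. The two products are isomers, with the same atoms and the two groups swapped on the ring.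

The drawings tell you which atoms meet. They leave three questions open. How far have the new bonds come at each transition state? How high is each barrier? And where do the two transition states differ?

Take the progress along the path, with one convention in place: charges are IAO charges and bond orders are Wiberg bond orders in the IAO basis, at B3LYP-D3(BJ)/def2-SVP. Where do the saddle points sit? In the calculation, the transition state is early in both paths. And how do the two paths compare in their bond changes? The two paths are about the same in the mean share of their change in bond order that the two forming bonds have made and the synchronicity, all at the transition state.

Now the energies. The level is ωB97M-V/def2-TZVP//B3LYP-D3(BJ)/def2-SVP in the gas phase, the energies are given in electronic energy and a barrier is counted from the complex of the two partners, unless something else is named. How high does each path go? Put side by side, the barrier in electronic energy above the complex of the two partners at ωB97M-V/def2-TZVP//B3LYP-D3(BJ)/def2-SVP in the gas phase on path 1, 14.8 kcal/mol, and that on path 2, 14.3 kcal/mol, are about the same. Put as a gap, the barrier in electronic energy above the complex of the two partners at ωB97M-V/def2-TZVP//B3LYP-D3(BJ)/def2-SVP in the gas phase of path 2 and that of path 1 lie 0.5 kcal/mol apart, which counts as about the same. Which orientation do you name, then? Path 2 and path 1 lie too close to name a winner. What about the other end of each path? The reaction energy in electronic energy between the minima at the two ends of the path at ωB97M-V/def2-TZVP//B3LYP-D3(BJ)/def2-SVP in the gas phase on path 1, -89.1 kcal/mol, and that on path 2, -89.2 kcal/mol, are about the same.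

Now look inside the transition states, atom by atom. The labels help you here, as C1 and C9 play the same part on both paths. Take C1, the end with the ethyl group. The charge on C1 at the transition state of path 2, 0.08 e, is more positive than that at the transition state of path 1, 0.05 e. And the methylene end? The charge on C9 at the transition state of path 2, -0.28 e, is more negative than that at the transition state of path 1, -0.23 e. What of the two carbons from the triple bond? The calculation places a charge of -0.11 e on C3 at the transition state of path 1 and a charge of -0.04 e on C4. You then have a charge of -0.09 e on C3 at the transition state of path 2 and a charge of -0.05 e on C4 to set beside them.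

Another pair of barriers remains to be placed beside all this. The calculation also has a barrier of 13.2 kcal/mol in electronic energy above the complex of the two partners at B3LYP-D3(BJ)/def2-SVP in the gas phase on path 1. Next to it stands a barrier of 13.1 kcal/mol in electronic energy above the complex of the two partners at B3LYP-D3(BJ)/def2-SVP in the gas phase on path 2.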